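Read the drawing first. In the ketene `C[C:3](=[C:6]=O)C(C)C`, C3 carries a methyl and an isopropyl group and is doubly bonded to C6, which holds the carbonyl oxygen. In acetaldehyde, `C[CH:9]=[O:4]`, C9 carries a methyl group and a hydrogen and is doubly bonded to O4. C3-C9 forms and C6-O4 forms, while C3-C6 drops to a single bond and C9-O4 drops to a single bond. The product `CC(C)[C@@:3]1(C)[C:6](=O)[O:4][C@H:9]1C` is a four-membered ring that keeps a carbonyl group. In it, C3 has four carbon neighbours.

From these structures the forecaster reasoned that making a quaternary carbon at C3, joined to a secondary carbon at C9, would be costly on the way up. It reasoned that the aldehyde is only weakly electrophilic at C9 and only moderately nucleophilic at O4. With no catalyst at either end, the forecaster expected the climb to be costly on that account as well. For the overall energy, the forecaster reasoned that two pi bonds would be traded for two sigma bonds. An ester-type carbonyl would also remain. The forecaster expected the four-membered ring and the quaternary centre to give part of that gain back. The net result should be a clear release of energy, moderated by that cost.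

Now to the energies: barriers are counted from the separated molecules; unless something else is named they are given in electronic energy, in the gas phase, at ωB97M-V/def2-TZVP//B3LYP-D3(BJ)/def2-SVP. For the climb itself, the calculation gives a 26.0 kcal/mol barrier in electronic energy above the separated molecules at ωB97M-V/def2-TZVP//B3LYP-D3(BJ)/def2-SVP in the gas phase. On the barrier, the blind forecast of 28.0 kcal/mol for the barrier in electronic energy above the separated molecules at ωB97M-V/def2-TZVP//B3LYP-D3(BJ)/def2-SVP in the gas phase lies 2.0 kcal/mol over the calculated value and counts as a hit.

The same saddle point can be quoted in several ways: on the geometries optimised at B3LYP-D3(BJ)/def2-SVP, the saddle point's and those of the minima on both sides, the barrier in electronic energy above the separated molecules in the gas phase comes to 22.3 kcal/mol at B3LYP-D3(BJ)/def2-SVP, 20.1 kcal/mol at PBE0-D3(BJ)/def2-SVP, 22.7 kcal/mol at PBE0-D3(BJ)/def2-TZVP and 26.0 kcal/mol at ωB97M-V/def2-TZVP. Set against the method that made the geometries, going from B3LYP-D3(BJ)/def2-SVP to PBE0-D3(BJ)/def2-SVP//B3LYP-D3(BJ)/def2-SVP, in electronic energy in the gas phase, lowers the barrier, counted from the separated molecules, by 2.1 kcal/mol. The second comparison reads differently: going from B3LYP-D3(BJ)/def2-SVP to PBE0-D3(BJ)/def2-TZVP//B3LYP-D3(BJ)/def2-SVP, in electronic energy in the gas phase, moves the barrier, counted from the separated molecules, by 0.4 kcal/mol, which counts as about the same.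

Over the whole reaction, the computed result is a -34.7 kcal/mol reaction energy in electronic energy between the separate, relaxed molecules of the two sides at ωB97M-V/def2-TZVP//B3LYP-D3(BJ)/def2-SVP in the gas phase. The blind forecast of -21.0 kcal/mol for the reaction energy in electronic energy between the separate, relaxed molecules of the two sides at ωB97M-V/def2-TZVP//B3LYP-D3(BJ)/def2-SVP in the gas phase lies 13.7 kcal/mol over the calculated value.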